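`C[C@@H]1[C@@H](Br)[C@H:1]2[CH:9]=[CH:2][C@@H:7]1[C:4](=O)[O:3]2>>O=[C:4]=[O:3].C[C@@H]1[C@@H](Br)[CH:1]=[CH:9][CH:2]=[CH:7]1`

`C[C@@H]1[C@@H](C)[C@H:1]2[CH:9]=[CH:2][C@@H:7]1[C:4](=O)[O:3]2>>O=[C:4]=[O:3].C[C@@H]1[C@@H](C)[CH:1]=[CH:9][CH:2]=[CH:7]1`

Each of the two reactions drawn here, read from left to right, is a retro-Diels-Alder loss of carbon dioxide from the bicyclic adduct of a 2-pyrone and an alkene.

The single change between the two structures is one substituent: the bromo member carries a bromine atom on a saturated ring carbon, and the methyl member carries a methyl group on that same carbon. Each reactant is a bridged bicyclic cyclic ester with C1 and C7 as its bridgeheads. Three two-atom bridges join them: the alkene carbons C9 and C2; the ester unit, in which C4 bears the carbonyl oxygen and O3 links C4 to C1; and two saturated carbons. Of these saturated carbons, the one bonded to C1 bears the varied group, and the one bonded to C7 bears a methyl group in both members. The varied group thus sits on no reacting atom; it stands next to C1, one end of the C1-O3 bond. In both reactions C7-C4 and C1-O3 break. C2-C9 drops to a single bond, whereas C7-C2, C9-C1 and O3-C4 each rise to a double bond. One product is carbon dioxide, built from C4, O3 and the carbonyl oxygen. The other is a cyclohexadiene in which C1, C9, C2 and C7 make up the diene, and its two saturated carbons keep their substituents: methyl and bromine from the bromo member, two methyl groups from the methyl member.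

Each structure is the one optimised at B3LYP-D3(BJ)/def2-SVP, whatever the level of its energy; no lower barrier is named where the two lie within 1.0 kcal/mol; all barriers here are electronic energies in the gas phase; the two barriers have the same kind of zero: the reactant at its lowest located minimum. The bromo member comes to a barrier of 30.4 kcal/mol at B3LYP-D3(BJ)/def2-SVP, the methyl member to one of 31.8 kcal/mol: the bromo member has the lower barrier, by 1.4 kcal/mol. For the bromo member the barrier at ωB97M-V/def2-TZVP is 38.1 kcal/mol, for the methyl member it is 38.5 kcal/mol: the two lie 0.4 kcal/mol apart, too close to call. Between B3LYP-D3(BJ)/def2-SVP and ωB97M-V/def2-TZVP the two barriers move by +7.7 kcal/mol (the bromo member) and +6.7 kcal/mol (the methyl member); the gap, the methyl member's barrier less the bromo member's, goes from +1.4 kcal/mol to +0.4 kcal/mol: a move of 1.0 kcal/mol. Among 115 counted pairs that 117 reactions of the class form, 7.0 kcal/mol is the median size of a barrier's move and 0.2 kcal/mol that of a gap's; eight of ten gaps move by 0.4 kcal/mol or less; the order that is called at B3LYP-D3(BJ)/def2-SVP, in 26 pairs, stands at ωB97M-V/def2-TZVP in 19, is turned round in none and is too close to call in 7; the class's count takes in this pair too. Should a further pair of this class come up, what the gap is at B3LYP-D3(BJ)/def2-SVP serves as the estimate at ωB97M-V/def2-TZVP, and eight of ten stay within 0.4 kcal/mol of that; the barriers themselves move at least twice as far: 7.0 kcal/mol in the median against 0.2 kcal/mol; these numbers leave aside how near either level comes to the truth. With 1.0 kcal/mol, the move of this pair's gap lies beyond the allowance of 0.4 kcal/mol; the bromo member has the lower barrier at B3LYP-D3(BJ)/def2-SVP; at ωB97M-V/def2-TZVP the two are too close to call.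

How often such an estimate holds was counted on some computed cases of the class; for further cases it may hold less often.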